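I have to make two bonds in `[N-:8]=[N+:3]=[O:4].C[C:2](Oc1ccccc1)=[CH2:7]>>C[C@:2]1(Oc2ccccc2)[N:8]=[N:3][O:4][CH2:7]1`: O4-C7 and N8-C2. Neither partner loses an atom. In the same step O4-N3 drops to a single bond, and C7-C2 drops to a single bond. I read the two sides next. C2 carries a methyl group and a phenoxy group. C7 is the methylene end of the alkene. O4 has to reach C7, and N8 has to reach C2. N8 and N3 stay joined, and O4 stays on N3, so C2, N8, N3, O4 and C7 close up into a ring. C2 ends up with four different neighbours: the methyl carbon, the phenoxy oxygen, N8 and C7.

The step drawn here, read from left to right, is a 1,3-dipolar cycloaddition of nitrous oxide to an alkene.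

Now the calculation. The saddle point and the minima on both sides were optimised at B3LYP-D3(BJ)/def2-SVP. Every other level here is a single point on those same structures. At the saddle point the reacting atoms form a ring of five atoms. I have three open questions. What does each other level do to the barrier? How high is the barrier at each level? What reaction energy does each level give?

The setting, unless another is named: electronic energy, B3LYP-D3(BJ)/def2-SVP, the gas phase; a barrier is measured from the separated molecules.

I take the levels one functional after another, and within each functional one basis set after another. Two of the levels share one functional, and three share the other. I start with the pair. From B3LYP-D3(BJ)/def2-SVP to M06-2X/6-31G(d)//B3LYP-D3(BJ)/def2-SVP the barrier, counted from the separated molecules, rises by 2.9 kcal/mol; both barriers are in electronic energy in the gas phase. The second of the pair comes next. From B3LYP-D3(BJ)/def2-SVP to M06-2X/def2-TZVP//B3LYP-D3(BJ)/def2-SVP the barrier, counted from the separated molecules, rises by 9.0 kcal/mol; both barriers are in electronic energy in the gas phase. Now the trio, member by member. From B3LYP-D3(BJ)/def2-SVP to ωB97X-D/6-311+G(d,p)//B3LYP-D3(BJ)/def2-SVP the barrier, counted from the separated molecules, rises by 5.6 kcal/mol; both barriers are in electronic energy in the gas phase. I move to its second member. From B3LYP-D3(BJ)/def2-SVP to ωB97X-D/def2-SVP//B3LYP-D3(BJ)/def2-SVP the barrier, counted from the separated molecules, rises by 5.3 kcal/mol; both barriers are in electronic energy in the gas phase. One level remains. From B3LYP-D3(BJ)/def2-SVP to ωB97X-D/def2-TZVP//B3LYP-D3(BJ)/def2-SVP the barrier, counted from the separated molecules, rises by 9.1 kcal/mol; both barriers are in electronic energy in the gas phase.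

That settles the shifts, and I turn to the barriers themselves, in the same order of levels. With the saddle point and the minima on both sides kept as optimised at B3LYP-D3(BJ)/def2-SVP, the barrier in electronic energy above the separated molecules in the gas phase comes to 27.9 kcal/mol at B3LYP-D3(BJ)/def2-SVP, 30.8 kcal/mol at M06-2X/6-31G(d), 36.9 kcal/mol at M06-2X/def2-TZVP, 33.5 kcal/mol at ωB97X-D/6-311+G(d,p), 33.2 kcal/mol at ωB97X-D/def2-SVP and 37.0 kcal/mol at ωB97X-D/def2-TZVP.

My last question concerns the two ends of the step, the relaxed molecules on either side. I begin again with the level of the optimisation, which gives a -5.3 kcal/mol reaction energy in electronic energy between the separate, relaxed molecules of the two sides at B3LYP-D3(BJ)/def2-SVP in the gas phase. The pair of levels I took first gives a -15.2 kcal/mol reaction energy in electronic energy between the separate, relaxed molecules of the two sides at M06-2X/6-31G(d)//B3LYP-D3(BJ)/def2-SVP in the gas phase and a -7.1 kcal/mol reaction energy in electronic energy between the separate, relaxed molecules of the two sides at M06-2X/def2-TZVP//B3LYP-D3(BJ)/def2-SVP in the gas phase. The trio opens with a -7.9 kcal/mol reaction energy in electronic energy between the separate, relaxed molecules of the two sides at ωB97X-D/6-311+G(d,p)//B3LYP-D3(BJ)/def2-SVP in the gas phase. Its second member gives a -9.0 kcal/mol reaction energy in electronic energy between the separate, relaxed molecules of the two sides at ωB97X-D/def2-SVP//B3LYP-D3(BJ)/def2-SVP in the gas phase. Its third member gives a -4.8 kcal/mol reaction energy in electronic energy between the separate, relaxed molecules of the two sides at ωB97X-D/def2-TZVP//B3LYP-D3(BJ)/def2-SVP in the gas phase.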